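Two bonds have to be made in `CC(=O)[N-:7][N+:4](C)=[CH2:8].C[C:6]#[C:5]C(F)F>>CC(=O)[N:7]1[N:4](C)[CH2:8][C:6](C)=[C:5]1C(F)F`: C8-C6 and N7-C5. None has to be broken outright. C8-N4 drops to a single bond, and C6-C5 goes from a triple bond to a double bond.

Look at the partners. In `[CH2:8]=[N+:4](C)[N-:7]C(C)=O` the nitrogen N7 carries the acetyl group and a negative charge, N4 carries a methyl group and a positive charge, and C8 is a methylene end on N4. In `C[C:6]#[C:5]C(F)F` the triple bond has a methyl group on C6 and a difluoromethyl group on C5. The methylene end joins the carbon with the methyl group, and the negative nitrogen joins the carbon with the difluoromethyl group. The product `CC(=O)N1C(C(F)F)=C(C)CN1C` has a five-membered ring. The step drawn here, read from left to right, is a 1,3-dipolar cycloaddition of an azomethine imine to an alkyne.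

Now the questions I bring to a computed barrier. How high is the pass between the complex of the two partners and the ring? When somebody quotes me "the barrier", which number is that, and how far does it move when a different method scores the same structures? And where does the path end?

One saddle point can be quoted as several numbers, all correct, so the bookkeeping comes first. For everything that comes now, unless the sentence names something else, read every energy as electronic energy at ωB97M-V/def2-TZVP on geometries from B3LYP-D3(BJ)/def2-SVP in the gas phase and every barrier as measured from the complex of the two partners.

For this step the calculation gives a barrier of 14.5 kcal/mol in electronic energy above the complex of the two partners at ωB97M-V/def2-TZVP//B3LYP-D3(BJ)/def2-SVP in the gas phase.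

Next, leave the atoms exactly where they are and change only the method that scores them. One set of structures, the saddle point and the minima on both sides as optimised at B3LYP-D3(BJ)/def2-SVP, gives a barrier in electronic energy above the complex of the two partners in the gas phase of 11.4 kcal/mol at B3LYP-D3(BJ)/def2-SVP, 13.6 kcal/mol at M06-2X/6-31G(d), 9.6 kcal/mol at PBE0-D3(BJ)/def2-SVP, 11.3 kcal/mol at PBE0-D3(BJ)/def2-TZVP and 14.5 kcal/mol at ωB97M-V/def2-TZVP.

The useful reference is the method that produced the structures, so each of the others can be held against it in turn. Start with the first of them: from B3LYP-D3(BJ)/def2-SVP to M06-2X/6-31G(d)//B3LYP-D3(BJ)/def2-SVP the barrier, counted from the complex of the two partners, rises by 2.2 kcal/mol; both barriers are in electronic energy in the gas phase. The next comparison runs the opposite way: from B3LYP-D3(BJ)/def2-SVP to PBE0-D3(BJ)/def2-SVP//B3LYP-D3(BJ)/def2-SVP the barrier, counted from the complex of the two partners, falls by 1.8 kcal/mol; both barriers are in electronic energy in the gas phase. The third comparison keeps the same functional family as the second: from B3LYP-D3(BJ)/def2-SVP to PBE0-D3(BJ)/def2-TZVP//B3LYP-D3(BJ)/def2-SVP the barrier, counted from the complex of the two partners, moves by 0.1 kcal/mol: the two values count as about the same; both barriers are in electronic energy in the gas phase.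

That leaves the end of the path, the ring itself.

The step shows a reaction energy of -53.8 kcal/mol in electronic energy between the minima at the two ends of the path at B3LYP-D3(BJ)/def2-SVP in the gas phase.

The path also shows a reaction energy of -54.6 kcal/mol in electronic energy between the minima at the two ends of the path at ωB97M-V/def2-TZVP//B3LYP-D3(BJ)/def2-SVP in the gas phase.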